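`C=C/[CH:7]=[N+:8](/C)[CH2-:6].C/[CH:4]=[CH:3]\CC#N`

Take nothing on trust, and begin with what can be counted. Five atoms stand in the ring where the bonds change: C7, N8 and C6 belong to `C=C/C=[N+](\[CH2-])C`, C4 and C3 to `C/C=C\CC#N`. Drawn in full, with labels on the reacting atoms, the reaction is `C=C/[CH:7]=[N+:8](/C)[CH2-:6].C/[CH:4]=[CH:3]\CC#N>>C=C[C@H:7]1[N:8](C)[CH2:6][C@@H:4](C)[C@H:3]1CC#N`. As drawn, from left to right, this step is a 1,3-dipolar cycloaddition of an azomethine ylide to an alkene.

What does the drawing itself commit us to? Two bonds form, C7-C3 and C6-C4, and each joins one partner to the other. C7-N8 drops to a single bond. C3-C4 drops to a single bond as well. N8 carries a formal positive charge on the left and C6 a formal negative charge; on the right both charges are gone. The substituents stay where they are drawn: C7 keeps its vinyl group, N8 its methyl group, C4 its methyl group and C3 its cyanomethyl group. C3, C4 and C7 each carry one hydrogen, and C6 carries two. The transition state is exo, with the methyl group on C4 as the reference group.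

The drawing stops there. It gives no distance and no energy, and those are what a sceptic has to ask for. Every number from here on comes with terms attached, and they are best stated once. The setting, unless another is named: electronic energy, B3LYP-D3(BJ)/def2-SVP, the gas phase, with a barrier measured from the complex of the two partners. Bond orders are Wiberg bond orders in the IAO basis.

So to the atoms. How far apart do C7 and C3, and C6 and C4, stand close to the start of the stretch in which the bonds change? At 1% of the stretch of the path in which the bonds change, the electronic energy at B3LYP-D3(BJ)/def2-SVP in the gas phase is 1.7 kcal/mol above the complex of the two partners, with C7-C3 at 2.91 Å (bond order 0.06), C6-C4 at 2.73 Å (0.09).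

The saddle point is still unplaced. Where on the stretch does the transition state lie? The transition state comes at 33% of the stretch of the path in which the bonds change. How high does it stand? The calculation finds a barrier that comes to 4.6 kcal/mol above the complex of the two partners, in electronic energy at B3LYP-D3(BJ)/def2-SVP in the gas phase. Beside it stands a barrier that comes to 6.1 kcal/mol above the complex of the two partners, in electronic energy at ωB97M-V/def2-TZVP//B3LYP-D3(BJ)/def2-SVP in the gas phase. How far have the bond changes come at this transition state? Judged by how far the bond changes have come at the transition state, 25% on average (under 40% early, over 60% late), the transition state is early; the per cent of the stretch says where it lies on the way, which is another measure. The path has a single stage.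

That leaves C7-C3 and C6-C4 once more. What lengths and bond orders do they show at the other edge of the stretch? At 99% of the stretch of the path in which the bonds change, the electronic energy at B3LYP-D3(BJ)/def2-SVP in the gas phase is 37.2 kcal/mol below the complex of the two partners, with C7-C3 at 1.79 Å (bond order 0.86), C6-C4 at 1.57 Å (0.96). At 99% of that stretch the path is not yet at its end: the energy there lies 10.5 kcal/mol above the minimum at the product end of the path. The calculation gives a -47.7 kcal/mol reaction energy between the minima at the two ends of the path, in electronic energy at B3LYP-D3(BJ)/def2-SVP in the gas phase. This step's reaction energy is better taken from ωB97M-V/def2-TZVP, which on the same geometries gives -57.8 kcal/mol.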